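The first thought of a forecaster handed the two structures would go to the atoms at their ends, where any new bonds should have to form. The step as drawn, with labels on the reacting atoms, is `COC(=O)[CH:1]=[N+:9]=[N-:7].Fc1cccc(C[C:6]#[CH:8])c1>>COC(=O)[C@H:1]1[N:9]=[N:7][C:6](Cc2cccc(F)c2)=[CH:8]1`. As drawn, from left to right, this step is a 1,3-dipolar cycloaddition of a diazo compound to an alkyne. Partner A is `COC(=O)[CH:1]=[N+:9]=[N-:7]`, which bears C1, N7 and N9, and partner B is `[CH:8]#[C:6]Cc1cccc(F)c1`, which bears C6 and C8. In partner A, C1 carries a hydrogen and the ester group and is joined by a double bond to N9, which bears the positive formal charge, and N7 at the end of the chain bears the negative one. In partner B, C6 and C8 share a triple bond, C8 carries a hydrogen, and C6 carries the methylene group that leads to the ring with its fluorine. Two bonds form, C1-C8 and N7-C6. The product ring has five atoms: C1, N9, N7, C6 and C8. As drawn there, C1-N9 is a single bond, while N9-N7 and C8-C6 are double bonds.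

The forecaster reasoned that the ester group on C1 would pull electron density out of the dipole and lower both of its frontier orbitals. It reasoned that C1 would still be the more nucleophilic end, and that N7 would be the weaker partner. The forecaster judged the alkyne to be unactivated, since the link on C6 to the fluorinated ring should neither donate nor withdraw strongly. With an unactivated alkyne and a mildly deactivated dipole, the barrier was expected to stand somewhat above that of the parent diazo compound. The forecaster reasoned that C1 would drive C1-C8 further along, so that N7-C6 should remain the longer contact. Both new bonds should still be long compared with their final lengths, and the pi system should be only partly reorganised. The forecaster concluded that the transition state would be central.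

The calculation starts from the convention for its energies. The setting, unless another is named: electronic energy, ωB97M-V/def2-TZVP//B3LYP-D3(BJ)/def2-SVP, the gas phase, with a barrier measured from the complex of the two partners. Between the frontier orbitals of the two molecules, the gap from the HOMO of partner A to the LUMO of partner B at B3LYP-D3(BJ)/def2-SVP, 6.2 eV, is larger than the gap from the HOMO of partner B to the LUMO of partner A at B3LYP-D3(BJ)/def2-SVP, 4.8 eV. As for the course of the path, along the path the bonds change in one stage. How high is the saddle point? One set of structures, the saddle point and the minima on both sides as optimised at B3LYP-D3(BJ)/def2-SVP, gives a barrier in electronic energy above the complex of the two partners in the gas phase of 21.2 kcal/mol at B3LYP-D3(BJ)/def2-SVP, 22.6 kcal/mol at B3LYP-D3(BJ)/def2-TZVP, 24.3 kcal/mol at M06-2X/6-311+G(d,p), 24.9 kcal/mol at ωB97X-D/6-311+G(d,p) and 23.7 kcal/mol at ωB97M-V/def2-TZVP. The blind forecast of 18.0 kcal/mol for the barrier in electronic energy above the complex of the two partners at ωB97M-V/def2-TZVP//B3LYP-D3(BJ)/def2-SVP in the gas phase turned out 5.7 kcal/mol too low. Continuum media enter next: the barrier, counted from the complex of the two partners, moves by 0.7 kcal/mol on the way from the gas phase into the SMD (solvation model based on density) continuum model of acetonitrile, at B3LYP-D3(BJ)/def2-SVP, in electronic energy: the two values count as about the same. Likewise, the barrier, counted from the complex of the two partners, moves by 0.4 kcal/mol on the way from the gas phase into the SMD (solvation model based on density) continuum model of toluene, at B3LYP-D3(BJ)/def2-SVP, in electronic energy: the two values count as about the same. The path ends at the ring `COC(=O)[C@@H]1C=C(Cc2cccc(F)c2)N=N1`, and the calculation assigns it a -43.4 kcal/mol reaction energy at ωB97M-V/def2-TZVP//B3LYP-D3(BJ)/def2-SVP in the gas phase, in electronic energy, between the minima at the two ends of the path.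

The geometry of the saddle point is the next question. The reacting atoms of the transition state form a ring of five atoms, with the carbonyl group on C1 s-trans. The optimised structure has C1-C8 measuring 2.19 Å at the transition state. The forecast of 2.22 Å for C1-C8 turned out 0.03 Å too long, which counts as a hit. For the second new bond, the same structure has N7-C6 measuring 2.26 Å. The forecast of 2.52 Å for N7-C6 turned out 0.26 Å too long. The two bonds come out in the ring as C1-C8 measuring 1.49 Å at the product end of the path and N7-C6 measuring 1.44 Å.

The look of the transition state comes last, and by bond order is meant the Wiberg bond order in the IAO basis, by charge the IAO charge, at B3LYP-D3(BJ)/def2-SVP. In the two new bonds, the bond order of C1-C8 at the transition state, 0.33, and that of N7-C6, 0.28, are about the same. The bonds inside the two partners stand at C1-N9 with a bond order of 1.25 at the transition state, N9-N7 with a bond order of 2.29 and C8-C6 with a bond order of 2.52. C1-C8 has covered 32% of the way to its product bond order, and N7-C6 has covered 26% of the way to its product bond order. The two forming bonds show a synchronicity of 0.90 at the transition state. The two forming bonds have made 29% of their change in bond order on average at the transition state. The blind forecast that the transition state would be central does not hold: the transition state is early.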